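The bonds that have to be made and broken are named by the atom labels of the reaction `c1cc(C2CC2)c[n:3]c1.C[C:9](=[O:8])[O:7][OH:1]>>c1cc(C2CC2)c[n+:3]([O-:1])c1.C[C:9]([OH:8])=[O:7]`. The step drawn here, read from left to right, is an oxidation of a pyridine at nitrogen to its N-oxide by a peracid. On the product side N3-O1 and H1-O8 are new, and O1-H1 and O1-O7 are gone. Two molecules stand on the left. One is a pyridine whose ring nitrogen is N3, with a cyclopropyl group on the ring carbon next but one to N3; the two ring carbons bonded to N3 each carry one hydrogen and no substituent. The other is peracetic acid: C9 bears a methyl group, a double bond to O8 and a single bond to O7, and the chain runs on from O7 through O1 to H1. The N-oxide and acetic acid stand on the right. In the N-oxide, N3 carries a formal positive charge and O1, now a terminal oxygen, a formal negative charge. O1 passes from O7 to N3, and H1 passes from O1 to O8, the oxygen that carries it in acetic acid. At C9, O7-C9 rises to a double bond and C9-O8 drops to a single bond. A reaction energy is the difference between the separate, relaxed molecules of the two sides; all energies are electronic energies in the gas phase; one set of geometries, optimised at B3LYP-D3(BJ)/def2-SVP, serves both levels. For this step the calculation gives a reaction energy of -26.1 kcal/mol at B3LYP-D3(BJ)/def2-SVP and of -25.3 kcal/mol at B3LYP-D3(BJ)/def2-TZVP: the reaction energy shifts by +0.8 kcal/mol. Within the class, over 58 counted steps, the same change of level shifts the reaction energy by +0.9 kcal/mol in the median, by +0.8 kcal/mol to +1.5 kcal/mol in eight of ten; this step is among those counted and lies at the lower end of that span. For a further step of this class, the estimate of the reaction energy at B3LYP-D3(BJ)/def2-TZVP is the value at B3LYP-D3(BJ)/def2-SVP plus 0.9 kcal/mol; 0.6 kcal/mol is the margin, that span's farthest reach from its median; it is the shift's spread that the margin measures: how near either level comes to the true value is another matter. Worked on this step, -26.1 kcal/mol plus 0.9 kcal/mol makes -25.2 kcal/mol; the value computed at B3LYP-D3(BJ)/def2-TZVP is -25.3 kcal/mol; the two values lie 0.1 kcal/mol apart, inside the margin.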